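Let us look at what sits around the reacting atoms in `C[Se][C@H]1C[C@H:8]2[CH:2]=[CH:3][C@@H:7]1[C:5](=O)[O:9]2`. C7 bears the carbonyl carbon C5 and is bonded to the ring carbon that carries the methylseleno group. C8 bears the ring oxygen O9 and is bonded to a methylene. Between C7 and C8 we have C3 and C2, drawn as a double bond.

We write out the whole step on the board: `C[Se][C@H]1C[C@H:8]2[CH:2]=[CH:3][C@@H:7]1[C:5](=O)[O:9]2>>O=[C:5]=[O:9].C[Se][C@H]1C[CH:8]=[CH:2][CH:3]=[CH:7]1`.

The step drawn here, read from left to right, is a retro-Diels-Alder loss of carbon dioxide from the bicyclic adduct of a 2-pyrone and an alkene.

Reading the drawing, C7-C5 breaks and C8-O9 breaks. C3-C2 drops to a single bond. C7-C3 rises to a double bond, C2-C8 rises to a double bond, and O9-C5 rises to a double bond.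

So how high should the climb be, and where should it end? The forecaster reasoned that the stability of carbon dioxide and the opening of the bicyclic framework should carry the step downhill. It reasoned that the two lost sigma bonds should keep that gain moderate. The forecaster thought the strong carbon-oxygen bond should be the costly part of the climb. The forecaster judged that the methylseleno group should act as a weak substituent and leave the barrier almost untouched.

Now we turn to the calculation: what follows is electronic energy at ωB97M-V/def2-TZVP on geometries from B3LYP-D3(BJ)/def2-SVP in the gas phase, with each barrier counted from the reactant at its lowest located minimum, wherever nothing else is named.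

We begin with the height of the saddle point, where the calculation has a barrier of 38.0 kcal/mol in electronic energy above the reactant at its lowest located minimum at ωB97M-V/def2-TZVP//B3LYP-D3(BJ)/def2-SVP in the gas phase.

The blind forecast of 31.0 kcal/mol for the barrier in electronic energy above the reactant at its lowest located minimum at ωB97M-V/def2-TZVP//B3LYP-D3(BJ)/def2-SVP in the gas phase was 7.0 kcal/mol too low.

Let us now move our zero on the board, and the same saddle point carries a barrier of 36.7 kcal/mol in electronic energy above the minimum at the reactant end of the path at ωB97M-V/def2-TZVP//B3LYP-D3(BJ)/def2-SVP in the gas phase.

Next we keep every geometry in place and change only the method. Side by side, with the saddle point and the minima on both sides kept as optimised at B3LYP-D3(BJ)/def2-SVP, the barrier in electronic energy above the reactant at its lowest located minimum in the gas phase comes to 30.5 kcal/mol at B3LYP-D3(BJ)/def2-SVP, 31.3 kcal/mol at B3LYP/6-31G(d), 39.9 kcal/mol at M06-2X/6-31G(d), 35.8 kcal/mol at ωB97X-D/def2-TZVP and 38.0 kcal/mol at ωB97M-V/def2-TZVP.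

We can take these one at a time. For the small-basis hybrid, in electronic energy in the gas phase, the change from B3LYP-D3(BJ)/def2-SVP to B3LYP/6-31G(d)//B3LYP-D3(BJ)/def2-SVP moves the barrier, counted from the reactant at its lowest located minimum, by 0.8 kcal/mol: the two values count as about the same (this shift includes the effect of dropping the dispersion correction).

In electronic energy in the gas phase, the change from B3LYP-D3(BJ)/def2-SVP to M06-2X/6-31G(d)//B3LYP-D3(BJ)/def2-SVP raises the barrier, counted from the reactant at its lowest located minimum, by 9.4 kcal/mol.

In electronic energy in the gas phase, the change from B3LYP-D3(BJ)/def2-SVP to ωB97X-D/def2-TZVP//B3LYP-D3(BJ)/def2-SVP raises the barrier, counted from the reactant at its lowest located minimum, by 5.3 kcal/mol.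

The continuum media come last on our list. Taking toluene in its two models, going from the gas phase to a conductor-like polarizable continuum model of toluene at B3LYP-D3(BJ)/def2-SVP, in electronic energy, lowers the barrier, counted from the reactant at its lowest located minimum, by 1.1 kcal/mol.

Likewise, going from the gas phase to the SMD (solvation model based on density) continuum model of toluene at B3LYP-D3(BJ)/def2-SVP, in electronic energy, moves the barrier, counted from the reactant at its lowest located minimum, by 0.8 kcal/mol: the two values count as about the same.

With acetonitrile on the board, going from the gas phase to a conductor-like polarizable continuum model of acetonitrile at B3LYP-D3(BJ)/def2-SVP, in electronic energy, lowers the barrier, counted from the reactant at its lowest located minimum, by 2.3 kcal/mol.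

And in its second model, going from the gas phase to the SMD (solvation model based on density) continuum model of acetonitrile at B3LYP-D3(BJ)/def2-SVP, in electronic energy, lowers the barrier, counted from the reactant at its lowest located minimum, by 1.9 kcal/mol.

Where does the step lead us?

The path ends with a -8.7 kcal/mol reaction energy in electronic energy between the minima at the two ends of the path at ωB97M-V/def2-TZVP//B3LYP-D3(BJ)/def2-SVP in the gas phase.

The geometry's own method gives a -12.8 kcal/mol reaction energy in electronic energy between the minima at the two ends of the path at B3LYP-D3(BJ)/def2-SVP in the gas phase.

The separated products show a -3.9 kcal/mol reaction energy in electronic energy between the separate, relaxed molecules of the two sides at ωB97M-V/def2-TZVP//B3LYP-D3(BJ)/def2-SVP in the gas phase.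

The blind forecast of -18.0 kcal/mol for the reaction energy in electronic energy between the separate, relaxed molecules of the two sides at ωB97M-V/def2-TZVP//B3LYP-D3(BJ)/def2-SVP in the gas phase was 14.1 kcal/mol too low.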